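`CO[C:6]([N-:1][N+:3]#[C:8]C)=[O:7]`

A methyl group sits on C8 and a methoxy group sits on C6, and O7 and C8 stand at opposite ends of the reacting chain: `CO[C:6]([N-:1][N+:3]#[C:8]C)=[O:7]>>CO[c:6]1[n:1][n:3][c:8](C)[o:7]1`.

The step drawn here, read from left to right, is a ring closure of an N-acyl nitrile imine to a 1,3,4-oxadiazole.

What is the reactant? The molecule `C[C:8]#[N+:3][N-:1][C:6](=[O:7])OC` is an open chain. C8 carries the methyl group and a triple bond to N3, and N3 is joined to N1, which is joined to C6. C6 bears three partners: N1, the methoxy oxygen and O7, held by a double bond. The formal charges stand on the two nitrogens, plus on N3 and minus on N1. No hydrogen stands on any atom of the chain from C6 to C8.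

Which atoms have to meet? O7 and C8 are the two termini of the chain, and the reactant has no bond between them. C8-O7 forms in this step, and it is the one new bond as drawn.

What happens to the other bonds? None breaks, and nothing leaves the molecule. Written with localised bonds, C6-O7 drops to a single bond, N1-C6 rises to a double bond and C8-N3 drops to a double bond. The methyl and methoxy groups each stay on their carbon.

What is new in the product? The molecule `CO[c:6]1[n:1][n:3][c:8](C)[o:7]1` is a neutral five-membered ring with two adjacent nitrogens and one oxygen. O7 now bridges C6 and C8.

On geometries from B3LYP-D3(BJ)/def2-SVP throughout: electronic energies in the gas phase, with barriers from the reactant at its lowest located minimum. This step's barrier is 13.2 kcal/mol at M06-2X/def2-TZVP and 9.5 kcal/mol at ωB97M-V/def2-TZVP: it moves by -3.7 kcal/mol. The class's own record, 49 steps computed alike: a median move of -3.3 kcal/mol, eight of ten from -3.6 kcal/mol to -3.2 kcal/mol: this step lies under the lower end of that span. In eight of ten or more of these steps the class's median, added to the barrier at M06-2X/def2-TZVP, gave the barrier at ωB97M-V/def2-TZVP to within 0.3 kcal/mol: on a next step of the class computed alike allow for that much. On this step itself 13.2 kcal/mol with the median added gives 9.9 kcal/mol, 0.4 kcal/mol from the 9.5 kcal/mol at ωB97M-V/def2-TZVP: outside that allowance; taken as it is, the barrier at M06-2X/def2-TZVP misses that at ωB97M-V/def2-TZVP by 3.7 kcal/mol; this step is one of the 49 steps counted.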